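The bonds to be made and broken stand in the drawn reaction `C/[N:2]=[C:1](\C)[O:5][c:8]1cccc(Br)c1>>C[N:2]([C:1](C)=[O:5])[c:8]1cccc(Br)c1`: C8-N2 forms and C8-O5 breaks, which carries the bromophenyl ring from oxygen to nitrogen through its carbon C8. Reactant and product are isomers. The reactant is built around C1, which bears a methyl group, is singly bonded to O5 and is doubly bonded to N2. N2 carries a methyl group of its own, and O5 links C1 to the ring atom C8. O5 and N2 are both neighbours of C1, so C8 travels between two atoms attached to the same carbon. The six-membered benzene ring holds a bromine atom meta to C8: one ring carbon lies between C8 and the carbon that bears bromine. Around C1, O5-C1 rises to a double bond and C1-N2 drops to a single bond. The product is an amide: O5 is now a carbonyl oxygen, and N2 bears three single bonds, to C1, to its methyl group and to C8.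

We have computed 54 reactions of this reaction's class ourselves and counted them into a card (the numbers of one class's reactions, counted together); as drawn, each of them is a Chapman rearrangement; they all start from an imidate with an aromatic ring on its oxygen and a carbon group on its nitrogen. At ωB97M-V/def2-TZVP//B3LYP-D3(BJ)/def2-SVP in the gas phase, all energies are electronic; a barrier counts from the minimum at the reactant end of the path. The card's barriers have a median of 44.4 kcal/mol; eight of ten lie between 39.5 kcal/mol and 46.8 kcal/mol. Estimating each member by the median of all the others gives a mean absolute error of 2.8 kcal/mol, and 39% of the members come out within two kcal/mol. The card's estimate for this reaction, made without it, comes to 44.4 kcal/mol. The barrier that the calculation finds for this reaction is 39.8 kcal/mol. This reaction's barrier falls inside the span of eight of ten of the card's barriers. Estimate and calculation lie 4.6 kcal/mol apart, the estimate too high; on the mean the card errs by 2.8 kcal/mol, so this miss is the larger. At the saddle point, C8-N2: between 1.80 Å and 1.93 Å in eight of ten of the card's reactions, 1.89 Å by the card's estimate, 1.81 Å in the calculation; C8-O5: between 1.68 Å and 1.82 Å in eight of ten of the card's reactions, 1.78 Å by the card's estimate, 1.68 Å in the calculation.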